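`CCC[C:7]#[N+:5][S-:4].C[CH:9]=[CH2:3]>>CCC[C:7]1=[N:5][S:4][CH2:3][C@@H:9]1C`

`Fc1ccccc1[C:7]#[N+:5][S-:4].C[CH:9]=[CH2:3]>>C[C@H:9]1[C:7](c2ccccc2F)=[N:5][S:4][CH2:3]1`

The pair shown is made of two reactions of a single class: from left to right as drawn, a 1,3-dipolar cycloaddition of a nitrile sulfide to an alkene each time.

The propyl member and the 2-fluorophenyl member share the alkene on the left-hand side: propene, with C9 carrying the methyl group and double-bonded to C3, a methylene end. Beside it, each member has its nitrile sulfide, where C7 is triple-bonded to N5 and N5 is bonded to S4. N5 carries a formal positive charge and S4 a formal negative charge. On the right-hand side, each member has one neutral molecule built on a five-membered ring. The atoms of that ring are C7, N5, S4, C3 and C9. C7-C9 forms and S4-C3 forms, and these new bonds close the ring. C9-C3 drops to a single bond. C7-N5 is drawn triple on the left-hand side and double on the right-hand side.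

The one group that changes sits on C7. In the propyl member it is a straight chain of three carbons, attached through its methylene end. In the 2-fluorophenyl member it is a benzene ring, with fluorine on the ring carbon next to the point of attachment. C7 is itself an atom whose bonds change, and the group stands directly on it on both sides: on the left-hand side at the triple-bonded carbon, on the right-hand side at the ring carbon double-bonded to N5 and newly bonded to C9.

The four numbers rest on the structures optimised at B3LYP-D3(BJ)/def2-SVP; lower means more negative or less positive, and a lower member is named only where the two differ by more than 1.0 kcal/mol; a reaction energy is, for both members, the difference between the separate, relaxed molecules of the two sides, left-hand side subtracted from right-hand side; what is compared throughout is the electronic reaction energy in the gas phase.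

For the reaction energy at M06-2X/def2-TZVP the calculation returns -44.4 kcal/mol for the propyl member and -46.7 kcal/mol for the 2-fluorophenyl member; the two differ by 2.3 kcal/mol, with the 2-fluorophenyl member the lower.

At ωB97M-V/def2-TZVP the reaction energy of the propyl member is -49.8 kcal/mol and that of the 2-fluorophenyl member -52.3 kcal/mol, so that the 2-fluorophenyl member lies 2.5 kcal/mol lower.

On paper, the 2-fluorophenyl member's reaction forwards and the propyl member's backwards add up to an exchange, whose energy is the 2-fluorophenyl member's reaction energy less the propyl member's.

The propyl member's reaction energy shifts by -5.4 kcal/mol between M06-2X/def2-TZVP and ωB97M-V/def2-TZVP; the 2-fluorophenyl member's shifts by -5.6 kcal/mol: the difference goes from -2.3 kcal/mol to -2.5 kcal/mol, a change of 0.2 kcal/mol.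

For 1,131 pairs from 621 reactions of the class, by size, reaction energies shift by 6.0 kcal/mol in the median and differences change by 0.4 kcal/mol; eight in ten differences change by no more than 0.8 kcal/mol; a lower member is named at M06-2X/def2-TZVP in 890 pairs; at ωB97M-V/def2-TZVP that member stays lower in 823, gives way in none, and the call is too close in 67; this pair is part of that count.

If the pair is a new one of this class, carry the difference at M06-2X/def2-TZVP over unchanged; eight times out of ten the difference at ωB97M-V/def2-TZVP lies within 0.8 kcal/mol of that; in 823 of the 890 ranked pairs the lower member stays the same; the 0.4 kcal/mol of a difference compares with 6.0 kcal/mol for a reaction energy on its own: at least double; agreement between the two settings is counted; the accuracy of either level is a separate matter.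

For this pair the rule is off by 0.2 kcal/mol, a miss within the 0.8 kcal/mol that covers eight pairs in ten; at M06-2X/def2-TZVP as at ωB97M-V/def2-TZVP, the lower reaction energy belongs to the 2-fluorophenyl member.

How often such an estimate holds was counted on some computed cases of the class; for further cases it may hold less often.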